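The bond to be made in `CCC[C:9]#[N+:7][N-:6][CH:3]=[CH2:5]>>CCC[C:9]1=[N:7][N:6]=[CH:3][CH2:5]1` is C9-C5, and no bond is broken outright; the other changes are changes of bond order. The step drawn here, read from left to right, is a 1,5-electrocyclisation of an N-vinyl nitrile imine.

The reactant is an open chain. A propyl group is attached to C9, and C9 is drawn with a triple bond to N7. N7 bears the formal positive charge and is joined by a single bond to N6, which bears the formal negative charge. N6 carries the vinyl group through a single bond to C3. C3 bears one hydrogen and is joined by a double bond to C5, a terminal methylene carbon with two hydrogens. The five atoms C9, N7, N6, C3 and C5 therefore form an unbranched chain, with C9 and C5 at its two ends. The propyl group is the one substituent on that chain apart from the three hydrogens, and none of its bonds is among those that change.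

Joining the two ends gives `CCC[C:9]1=[N:7][N:6]=[CH:3][CH2:5]1`. C9-C5 forms, and this new bond closes a five-membered ring of C9, N7, N6, C3 and C5. C3-C5 drops to a single bond, and C5 is now a ring methylene carbon that still bears its two hydrogens. N6-C3 rises to a double bond, and C3 keeps its one hydrogen. C9-N7, a triple bond in the reactant, is drawn as a double bond in the product, and C9 keeps the propyl group. N6-N7 is drawn as a single bond on both sides. The formal charges on N7 and N6 are absent from the drawn product. Reactant and product are isomers, and no hydrogen changes its atom.

Counted from the reactant at its lowest located minimum; in this class one molecule passes through the saddle point; all at B3LYP-D3(BJ)/def2-SVP, geometries and harmonic frequencies too, as an ideal gas at 298.15 K and 1 atm. A Gibbs free energy of activation adds to the electronic barrier the changes in zero-point energy, thermal enthalpy and, times minus the temperature, entropy. This reaction's barrier: 18.6 kcal/mol in electronic energy, 18.4 kcal/mol in free energy; the correction is -0.2 kcal/mol. 99 reactions of the class are counted: their median correction is +0.7 kcal/mol, and four of five run from -0.1 kcal/mol to +1.2 kcal/mol; here it lies under that range. Among these reactions a correction of +0.7 kcal/mol brought the electronic barrier to the one in free energy, within a margin of 0.8 kcal/mol, in at least four cases in five. 18.6 kcal/mol plus 0.7 kcal/mol makes 19.3 kcal/mol; computed: 18.4 kcal/mol; the gap, 0.9 kcal/mol, lies outside the margin.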